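`Fc1ccc([N:5]=[N+:4]=[N-:6])cc1.C[N:9]=[C:8]=O`

If we trade the methyl group on N9 of an isocyanate for a 4-nitrophenyl ring, what happens to the two bonds that close the ring?

Let us draw the methyl case on the board: `Fc1ccc([N:5]=[N+:4]=[N-:6])cc1.C[N:9]=[C:8]=O>>C[n:9]1[n:6][n:4][n:5](-c2ccc(F)cc2)[c:8]1=O`. The azide `[N-:6]=[N+:4]=[N:5]c1ccc(F)cc1` carries its fluorophenyl ring on N5, with N4 in the middle and N6 at the terminus. The partner `C[N:9]=[C:8]=O` offers the double bond between N9 and C8. N5 reaches C8 and N6 reaches N9, so two bonds form, N5-C8 and N6-N9, and a five-membered ring closes.

Now we rub out the methyl group and write the second isocyanate, `O=[C:8]=[N:9]c1ccc([N+](=O)[O-])cc1`. The change sits directly on N9, an atom that gains a bond. C8, the other atom of the partner that gains a bond, is one atom away from the change, and the azide stays as it was. How high is the barrier in each member? Which of the two new bonds feels the change, the one ending on N9, the one ending on C8, or both? And how evenly do they form?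

Let us fix our terms before any energy appears: the setting, unless another is named: electronic energy, ωB97M-V/def2-TZVP//B3LYP-D3(BJ)/def2-SVP, the gas phase, with a barrier measured from the separated molecules. In the calculation, going from the methyl member to the 4-nitrophenyl member lowers the barrier in electronic energy above the separated molecules at ωB97M-V/def2-TZVP//B3LYP-D3(BJ)/def2-SVP in the gas phase by 3.4 kcal/mol, from 27.0 kcal/mol to 23.6 kcal/mol. For the bonds we also need a yardstick: by bond order is meant the Wiberg bond order in the IAO basis, at B3LYP-D3(BJ)/def2-SVP.

Now to the two saddle points, and we begin at N9, where the group was changed. The bond ending there is N6-N9. In the optimised structures, N6-N9 at the transition state of the 4-nitrophenyl member, 2.26 Å, is longer than that bond at the transition state of the methyl member, 2.04 Å. Then we cross the ring to C8 and put the question to the other new bond: N5-C8 at the transition state of the 4-nitrophenyl member, 1.82 Å, is shorter than that bond at the transition state of the methyl member, 2.04 Å.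

Which bond has come further within each member? N5-C8 and N6-N9 are about equally far along at the transition state of the methyl member, and N5-C8 is further along than N6-N9 at the transition state of the 4-nitrophenyl member. How evenly do the two change? The synchronicity at the transition state of the 4-nitrophenyl member, 0.63, is smaller than that at the transition state of the methyl member, 0.99. And the overall progress of the pair? The mean share of their change in bond order that the two forming bonds have made at the transition state of the methyl member, 30%, and that at the transition state of the 4-nitrophenyl member, 32%, are about the same. As for the place on the path, the transition state is early in both members.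

The step ends at the ring, `Cn1nnn(-c2ccc(F)cc2)c1=O` on one side and `O=c1n(-c2ccc(F)cc2)nnn1-c1ccc([N+](=O)[O-])cc1` on the other. The reaction energy in electronic energy between the separate, relaxed molecules of the two sides at ωB97M-V/def2-TZVP//B3LYP-D3(BJ)/def2-SVP in the gas phase for the 4-nitrophenyl member, -28.2 kcal/mol, is higher than that for the methyl member, -31.8 kcal/mol. We return to the barrier for one more look: the barrier in electronic energy above the separated molecules at B3LYP-D3(BJ)/def2-SVP in the gas phase for the 4-nitrophenyl member, 19.9 kcal/mol, is lower than that for the methyl member, 22.0 kcal/mol.

And the N6-N9 distance at the transition state, beside the barrier?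

In this pair the lower barrier in electronic energy above the separated molecules at ωB97M-V/def2-TZVP//B3LYP-D3(BJ)/def2-SVP in the gas phase goes with the longer N6-N9 distance at the transition state.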